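`C/[N+:3]([CH2-:8])=[CH:6]\[C:7](C)=O.CO[C:2]#[CH:1]`

What becomes of the two new bonds when the group on C2 of the alkyne changes from methoxy to 3-pyridyl? In the methoxy member the reaction is `C/[N+:3]([CH2-:8])=[CH:6]\[C:7](C)=O.CO[C:2]#[CH:1]>>CO[C:2]1=[CH:1][CH2:8][N:3](C)[C@@H:6]1[C:7](C)=O`; the 3-pyridyl member joins the same partner, `C/[N+:3]([CH2-:8])=[CH:6]\[C:7](C)=O`, to `c1cncc([C:2]#[CH:1])c1` in place of `CO[C:2]#[CH:1]`. The product of each member holds a five-membered ring with one nitrogen. Two bonds form, C6-C2 and C8-C1, the triple bond C2-C1 ends as a double bond, and the double bond N3-C6 ends as a single bond. The varied group sits directly on C2, an atom that gains a bond, while C1, the other alkyne carbon, carries a hydrogen. Does the change alter the barrier, and in which direction? Does the bond at C2 respond, the bond at C1, or both? How evenly do the two bonds grow in each member, and where does each step end?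

The setting, unless another is named: electronic energy, ωB97M-V/def2-TZVP//B3LYP-D3(BJ)/def2-SVP, the gas phase, with a barrier measured from the separated molecules. For this pair, from the methoxy member to the 3-pyridyl member the barrier in electronic energy above the separated molecules at ωB97M-V/def2-TZVP//B3LYP-D3(BJ)/def2-SVP in the gas phase goes down by 1.2 kcal/mol, from 3.5 kcal/mol to 2.3 kcal/mol.

The transition states come next, beginning at the atom that carries the varied group. The new bond at that atom is C6-C2. C6-C2 at the transition state of the methoxy member, 2.42 Å, is shorter than that bond at the transition state of the 3-pyridyl member, 2.74 Å. At the alkyne carbon with the hydrogen, the new bond is C8-C1. C8-C1 at the transition state of the methoxy member, 2.44 Å, is longer than that bond at the transition state of the 3-pyridyl member, 2.23 Å. Inside the methoxy member, C6-C2 at the transition state of the methoxy member, 2.42 Å, and C8-C1, 2.44 Å, are about the same. Inside the 3-pyridyl member, C8-C1 at the transition state of the 3-pyridyl member, 2.23 Å, is shorter than C6-C2, 2.74 Å.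

The bond orders are of Wiberg's kind, in the IAO basis, at B3LYP-D3(BJ)/def2-SVP. How far has each bond come? At the transition state of the methoxy member, C8-C1 and C6-C2 are about equally far along, and at the transition state of the 3-pyridyl member, C6-C2 is less advanced than C8-C1. What share of the change have the two bonds made between them, and how does each transition state sit on the path? The mean share of their change in bond order that the two forming bonds have made at the transition state of the methoxy member, 21%, and that at the transition state of the 3-pyridyl member, 21%, are about the same, and the transition state is early in both members. How evenly do the bonds change? The synchronicity at the transition state of the methoxy member, 0.98, is larger than that at the transition state of the 3-pyridyl member, 0.62.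

The step ends in the ring product of each member. In the calculation, the reaction energy in electronic energy between the separate, relaxed molecules of the two sides at ωB97M-V/def2-TZVP//B3LYP-D3(BJ)/def2-SVP in the gas phase for the 3-pyridyl member, -76.2 kcal/mol, is higher than that for the methoxy member, -83.6 kcal/mol.

Does the C6-C2 distance at the transition state go along with the barrier in this pair?

In this pair the lower barrier in electronic energy above the separated molecules at ωB97M-V/def2-TZVP//B3LYP-D3(BJ)/def2-SVP in the gas phase goes with the longer C6-C2 distance at the transition state.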